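`c1ccc([C:9]#[N+:6][S-:3])cc1.CCCC[C:1]#[CH:7]>>CCCC[c:1]1[s:3][n:6][c:9](-c2ccccc2)[cH:7]1`

`c1ccc([C:9]#[N+:6][S-:3])cc1.CC(=O)OCC[C:1]#[CH:7]>>CC(=O)OCC[c:1]1[s:3][n:6][c:9](-c2ccccc2)[cH:7]1`

One class holds both reactions shown: taken from left to right as drawn, either one is a 1,3-dipolar cycloaddition of a nitrile sulfide to an alkyne.

Both the propyl member and the acetoxymethyl member start from the same left-hand molecule, the nitrile sulfide, in which a phenyl ring stands on C9, C9 is triply bonded to N6, and N6 carries S3, with a formal positive charge on N6 and a formal negative charge on S3. Its partner in each member is a terminal alkyne: C7 carries a hydrogen and C1 carries a chain, with a triple bond C7-C1 between them. On the right-hand side of each member stands a single molecule, with a five-membered ring of S3, N6, C9, C7 and C1. Two bonds are new there: C9-C7 joins the nitrile carbon to the hydrogen-bearing alkyne carbon, and S3-C1 closes the ring at the chain-bearing alkyne carbon. Neither atom pair of the triple bonds comes apart: C9-N6 and C7-C1, drawn triple on the left-hand side, stand as ring bonds on the right-hand side, and the two formal charges are gone. The one change from member to member lies in the chain on C1. A methylene group is attached to C1 in both; on that methylene the propyl member has its propyl group and the acetoxymethyl member its acetoxymethyl group. This group sits further off from the atoms whose bonds change, one methylene away from C1, on both sides of each reaction.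

The same structures, those optimised in the gas phase, are used in both media; lower means further towards the negative; at 1.0 kcal/mol or less apart, two reaction energies are too close to call; what is compared throughout is the electronic reaction energy at B3LYP-D3(BJ)/def2-SVP; for both members the reaction energy is taken between the separate, relaxed molecules of the two sides, right-hand side less left-hand side.

In the gas phase the reaction energy of the propyl member is -80.3 kcal/mol and that of the acetoxymethyl member -81.6 kcal/mol; the difference comes to 1.3 kcal/mol, and the lower value belongs to the acetoxymethyl member.

In a conductor-like polarizable continuum model of acetonitrile, -77.2 kcal/mol is computed as the reaction energy of the propyl member, -78.7 kcal/mol as that of the acetoxymethyl member, so that the acetoxymethyl member lies 1.5 kcal/mol lower.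

The difference, the acetoxymethyl member's reaction energy less the propyl member's, is itself a reaction energy: that of a formal exchange, the acetoxymethyl member's reaction run forwards and the propyl member's run backwards.

From the gas phase to the conductor-like model of acetonitrile, +3.1 kcal/mol is the shift of the propyl member's reaction energy and +2.9 kcal/mol that of the acetoxymethyl member's: the difference goes from -1.3 kcal/mol to -1.5 kcal/mol, a change of 0.2 kcal/mol.

The count for this class covers 434 pairs built from 325 reactions: signs aside, the median is 3.4 kcal/mol for a reaction energy's shift and 0.4 kcal/mol for a difference's change, and 0.9 kcal/mol bounds the change in eight pairs out of ten; for the 229 pairs that can be ranked in the gas phase, the ranking in the conductor-like model of acetonitrile is the same in 196, reversed in 6 and too close to call in 27; this pair was itself counted for the class.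

On a further pair from this class, the difference in the gas phase serves as the estimate in the conductor-like model of acetonitrile, to within 0.9 kcal/mol eight times out of ten; in 196 of the 229 ranked pairs the lower member stays the same; single reaction energies are shifted at least twice as much, 3.4 kcal/mol against 0.4 kcal/mol in the median; the 0.9 kcal/mol reflects how the differences scatter, not how accurate the continuum model is.

For this pair the rule is off by 0.2 kcal/mol, a miss within the 0.9 kcal/mol that covers eight pairs in ten; and the acetoxymethyl member keeps the lower reaction energy from the gas phase to the conductor-like model of acetonitrile.

How often such an estimate holds was counted on some computed cases of the class; for further cases it may hold less often.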